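For the step `CC(C)/[CH:6]=[S+:9]/[O-:2].CCC[CH:8]=[CH2:4]>>CCC[C@@H:8]1[C@@H:6](C(C)C)[S:9][O:2][CH2:4]1`, what changes in the structures, how is its barrier corrected, and what margin does a further step of its class need? At the saddle point the bonds change in a ring of five reacting atoms: C6, S9 and O2 from one molecule, C8 and C4 from the other. As drawn, from left to right, this step is a 1,3-dipolar cycloaddition of a sulfine (a thiocarbonyl oxide) to an alkene. This sulfine has two forms, and this step starts from the one with the larger group on carbon across from the oxygen; its barrier and reaction energy count from that form alone. In the sulfine `CC(C)/[CH:6]=[S+:9]/[O-:2]`, C6 carries one hydrogen and an isopropyl group and is double-bonded to S9. S9 bears the formal positive charge, and O2, bonded to S9, bears the formal negative charge. The alkene `[CH2:4]=[CH:8]CCC` is a terminal one: C4 is its methylene end, and C8 carries one hydrogen and a propyl chain. Two bonds form: C6-C8 joins the carbon of the sulfine to the inner alkene carbon, and O2-C4 joins the oxygen to the methylene end. C6-S9 drops to a single bond, and C8-C4 drops to a single bond. The saddle point is exo, with propyl as the reference group. The product `CCC[C@H:8]1[CH2:4][O:2][S:9][C@@H:6]1C(C)C` is an uncharged ring in which C6 and C8 are stereocentres, each bearing one hydrogen and its alkyl group. B3LYP-D3(BJ)/def2-SVP for energies, geometries and harmonic frequencies alike, ideal gases at 298.15 K and 1 atm each; in this class two molecules meet at the saddle point, and barriers count from the separated molecules. Three terms lead from the electronic barrier to the free energy of activation: zero-point energy, thermal enthalpy, and minus the temperature times the entropy, each as a change. This step's barrier: 11.0 kcal/mol in electronic energy, 25.6 kcal/mol in free energy; the correction is +14.6 kcal/mol. Two molecules become one unit at the saddle point, so free motion turns into vibration: the entropy term alone comes to +13.7 kcal/mol. 491 steps of the class are counted: their median correction is +14.9 kcal/mol, and four of five run from +14.0 kcal/mol to +15.8 kcal/mol; this step's correction lies inside that range. For a further step of the class: its electronic barrier plus 14.9 kcal/mol, margin 0.9 kcal/mol: enough in at least four of five counted steps. 11.0 kcal/mol plus 14.9 kcal/mol makes 25.9 kcal/mol; computed: 25.6 kcal/mol; the gap, 0.3 kcal/mol, lies inside the margin. A basis as small as def2-SVP describes oxidised sulfur poorly. With the geometries unchanged, a better level, ωB97M-V/def2-TZVP, gives this step an electronic barrier of 21.8 kcal/mol.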